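What happens to the bonds in `O[CH:9]1[O:6][C:7]1(O)[OH:4]>>O[CH:9]([OH:4])[C:7](O)=[O:6]`, and how high is its barrier?

Let us take the bonds by their labels: C9-O4 has to be made, C9-O6 and C7-O4 have to be broken, and C7-O6 rises to a double bond. Steps of two public data sets, computed anew, with the same pattern of forming, breaking and order-changing bonds between the same elements make up its class.

Now look at the molecule on the left of the arrow. It has two carbons and four oxygens. C9, O6 and C7 make a three-membered ring, with O6 as the ring oxygen, bonded to both carbons. The two carbons are also bonded directly to each other, and that carbon-carbon bond stands on both sides of the arrow. C9 carries one hydrogen and one hydroxy group, whose oxygen has no label. C7 carries no hydrogen; beyond the ring it bears two hydroxy groups, and the oxygen of one of them is O4. That makes three oxygens on C7 and two on C9.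

Now read the change at each labelled oxygen. O4 keeps its hydrogen and changes carbon: its bond to C7 breaks, and a new bond joins it to C9. O6 stays on C7, and its bond to C9 breaks, which opens the three-membered ring. At the saddle point the reacting atoms form a ring of four atoms.

What is new in the product is an open chain of two carbons. C7 is now the carbon of a carboxylic acid group, with its double bond to O6 and its remaining hydroxy group, and C9 bears two hydroxy groups, one of them through O4, beside its hydrogen.

Geometries from B3LYP-D3(BJ)/def2-SVP; on them electronic energies in the gas phase, barriers from the minimum at the reactant end of the path. From B3LYP/def2-SVP to B3LYP-D3(BJ)/def2-SVP this step's barrier goes from 38.0 kcal/mol to 37.7 kcal/mol: by -0.3 kcal/mol. Among the 112 steps of its class computed alike the median move is -0.7 kcal/mol; between -1.5 kcal/mol and -0.1 kcal/mol lie eight of ten: this step lies inside that span. In eight of ten or more of these steps the class's median, added to the barrier at B3LYP/def2-SVP, gave the barrier at B3LYP-D3(BJ)/def2-SVP to within 0.8 kcal/mol: on a next step of the class computed alike allow for that much. For this step the sum is 37.3 kcal/mol and the barrier at B3LYP-D3(BJ)/def2-SVP 37.7 kcal/mol: 0.4 kcal/mol apart, within the allowance; without the median added the miss is 0.3 kcal/mol; this step is one of the 112 steps counted.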